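The bonds to be made in `F[C:9]([CH:1]=[CH2:7])=[CH2:8].Clc1ccccc1[CH:5]=[O:6]>>F[C:9]1=[CH:1][CH2:7][C@H:5](c2ccccc2Cl)[O:6][CH2:8]1` are C7-C5 and C8-O6. No bond breaks as drawn. C7-C1 drops to a single bond, C9-C8 drops to a single bond, C5-O6 drops to a single bond, and C1-C9 rises to a double bond.

The step drawn here, read from left to right, is a hetero-Diels-Alder reaction of a diene with a heterodienophile.

What do the two partners bring to it? The diene is a chain of four carbons, C7, C1, C9 and C8, with fluorine on C9. The aldehyde carbon C5 carries a benzene ring with chlorine on the position next to the link, and it is doubly bonded to O6. Joining C7 to C5 and C8 to O6 closes a ring of six atoms in the product: C9, C1, C7, C5, O6 and C8. Fluorine stays on C9, now at one end of the ring's double bond.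

On which structures do the energies stand? The saddle point and the minima on both sides were optimised at B3LYP-D3(BJ)/def2-SVP in the gas phase, and each other level here is a single point on those geometries. At the saddle point the reacting atoms form a ring of six atoms, and its shape is endo.

How high is the barrier at the geometry's own level, and what is the energy of the whole step? Unless something else is named, an energy here is an electronic energy at B3LYP-D3(BJ)/def2-SVP in the gas phase and a barrier is counted from the separated molecules. The calculation finds a 21.3 kcal/mol barrier in electronic energy above the separated molecules at B3LYP-D3(BJ)/def2-SVP in the gas phase. The whole step comes with a -23.3 kcal/mol reaction energy in electronic energy between the separate, relaxed molecules of the two sides at B3LYP-D3(BJ)/def2-SVP in the gas phase.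

Next comes B3LYP/def2-SVP. What barrier does this level assign to the saddle point? On those geometries it yields a 31.0 kcal/mol barrier in electronic energy above the separated molecules at B3LYP/def2-SVP//B3LYP-D3(BJ)/def2-SVP in the gas phase. For the whole step it gives a -16.4 kcal/mol reaction energy in electronic energy between the separate, relaxed molecules of the two sides at B3LYP/def2-SVP//B3LYP-D3(BJ)/def2-SVP in the gas phase. In electronic energy in the gas phase, the change from B3LYP-D3(BJ)/def2-SVP to B3LYP/def2-SVP//B3LYP-D3(BJ)/def2-SVP raises the barrier, counted from the separated molecules, by 9.7 kcal/mol.

The next name is M06-2X/6-31G(d). What barrier does it assign to this saddle point? On the same geometries it returns a 23.5 kcal/mol barrier in electronic energy above the separated molecules at M06-2X/6-31G(d)//B3LYP-D3(BJ)/def2-SVP in the gas phase. The step as a whole comes out with a -29.8 kcal/mol reaction energy in electronic energy between the separate, relaxed molecules of the two sides at M06-2X/6-31G(d)//B3LYP-D3(BJ)/def2-SVP in the gas phase. In electronic energy in the gas phase, the change from B3LYP-D3(BJ)/def2-SVP to M06-2X/6-31G(d)//B3LYP-D3(BJ)/def2-SVP raises the barrier, counted from the separated molecules, by 2.2 kcal/mol.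

One basis set remains, in M06-2X/def2-TZVP. What does that level give? On those geometries it delivers a 26.6 kcal/mol barrier in electronic energy above the separated molecules at M06-2X/def2-TZVP//B3LYP-D3(BJ)/def2-SVP in the gas phase. Between the two sides it places a -25.3 kcal/mol reaction energy in electronic energy between the separate, relaxed molecules of the two sides at M06-2X/def2-TZVP//B3LYP-D3(BJ)/def2-SVP in the gas phase. In electronic energy in the gas phase, the change from B3LYP-D3(BJ)/def2-SVP to M06-2X/def2-TZVP//B3LYP-D3(BJ)/def2-SVP raises the barrier, counted from the separated molecules, by 5.3 kcal/mol.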